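Start with the bonds that have to be made and broken in `C1CC12[CH:6]=[CH:3][CH:5]=[CH:1]2.c1ccc([CH:7]=[S:9])cc1>>c1ccc([C@H:7]2[C@H:6]3C4(CC4)[C@H:1]([CH:5]=[CH:3]3)[S:9]2)cc1`: C6-C7 forms, C1-S9 forms, and C7-S9, the thiocarbonyl double bond, drops to a single bond. As drawn, from left to right, this step is a hetero-Diels-Alder reaction of a diene with a thiocarbonyl compound.

Which molecule is the diene? It is the first one, a five-membered carbon ring with its double bonds drawn as C6-C3 and C5-C1, and with C3-C5 as the single bond between them. The fifth ring atom carries no label. It is a spiro carbon, bonded to both C1 and C6, and it also belongs to a three-membered ring completed by two methylene carbons. What sits at the reacting atoms? You find one hydrogen on C1 and one on C6, and each of these two diene ends has the spiro carbon as a neighbour. The other molecule is thiobenzaldehyde: C7 bears a hydrogen and a phenyl group, and S9 is bonded to C7 alone.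

What becomes of the diene? C6-C3 drops to a single bond, C5-C1 drops to a single bond, and C3-C5 rises to a double bond. And what is new in the product? You now have a six-membered ring through C1, C5, C3, C6, C7 and S9, bridged across C1 and C6 by the spiro carbon, with a ring sulfur and a phenyl-bearing saturated carbon side by side.

On geometries from B3LYP-D3(BJ)/def2-SVP throughout: electronic energies in the gas phase, with barriers from the separated molecules. The path computed for this step runs through the exo saddle point, though the endo one is lower in energy. The barrier of this step: 2.9 kcal/mol at B3LYP-D3(BJ)/def2-SVP; 6.6 kcal/mol at B3LYP-D3(BJ)/def2-TZVP; the move, +3.7 kcal/mol. The median move among 148 steps of its class computed alike is +3.6 kcal/mol; between +2.6 kcal/mol and +4.5 kcal/mol fall eight of ten moves: this step lies inside that span. The class's median added to the barrier at B3LYP-D3(BJ)/def2-SVP estimates the barrier at B3LYP-D3(BJ)/def2-TZVP for a next step computed alike, 1.0 kcal/mol being the allowance: eight of ten or more of the counted steps lay inside. Two distances for this step: 3.7 kcal/mol between its barriers at B3LYP-D3(BJ)/def2-SVP and at B3LYP-D3(BJ)/def2-TZVP as they stand, 0.1 kcal/mol once the median is added (6.5 kcal/mol): the latter is within the allowance. This step is itself among the 148 steps counted.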